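What bonds change in the step `CC(C)/[CH:4]=[S+:3]/[O-:9].C[C:1]#[C:7]C1OCCO1>>CC(C)[C@@H:4]1[S:3][O:9][C:7](C2OCCO2)=[C:1]1C`, and how high is its barrier?

The ring of atoms in which the bonds change has five members at the saddle point: C4, S3, O9, C7 and C1. Three of these atoms come from one partner and two from the other. The three form a chain: C4 carries an isopropyl group and a hydrogen and is doubly bonded to S3, and S3 carries O9. As drawn, S3 bears a formal positive charge and O9 a formal negative charge. The other two atoms are the carbons of a triple bond. C1 carries a methyl group. C7 carries a dioxolane ring, a five-membered ring with two oxygen atoms, joined through the carbon between those oxygens.

Which end meets which can be read off the product as drawn. C4 is bonded to C1, so the carbon with the isopropyl group stands next to the carbon with the methyl group. O9 is bonded to C7, so the oxygen stands next to the carbon with the dioxolane ring. Two bonds form: C4-C1 and O9-C7. In the same step, C4-S3 drops to a single bond and C1-C7 drops to a double bond. The product holds a five-membered ring in which sulfur and oxygen are bonded to each other, and the formal charges on S3 and O9 are gone. C4 is now a stereocentre, bearing its hydrogen and isopropyl group, S3 and C1. The methyl group, the isopropyl group and the dioxolane ring stand on the same carbons on both sides of the arrow.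

The height of this step comes next.

No structure was relaxed in a solvent: each number there rests on single points at the gas-phase geometries and is set against the gas phase; energies are electronic, at B3LYP-D3(BJ)/def2-SVP, the barrier counted from the complex of the two partners; 0.5 kcal/mol or less counts as about the same.

The calculation gives this step a barrier of 18.3 kcal/mol in the gas phase.

The conductor-like model raises the barrier by 1.5 kcal/mol in acetonitrile and raises it by 0.8 kcal/mol in toluene.

SMD raises the barrier by 1.2 kcal/mol in acetonitrile and raises it by 0.6 kcal/mol in toluene.

The conductor-like model and SMD lie within 0.5 kcal/mol of each other in the barrier, for each solvent.

Charges are IAO charges.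

The labelled atoms are C4, S3 and O9 of the three-atom chain and C1 and C7 of the triple bond: C4-C1 and O9-C7 are the new bonds, C4-S3 drops to a single bond, and C1-C7 drops to a double bond.

The labelled atoms bear 0.48 e less charge, whatever its sign, at the transition state than at the reactant end of the path.

Of every 100 steps computed alike whose labelled atoms bear over 0.10 e less charge, signs aside, at the transition state, acetonitrile in the conductor-like model lowers the barrier in 31, leaves it about the same in 35 and raises it in 34: this step is one of the 34 with the higher barrier; in SMD acetonitrile raises this step's barrier. The def2-SVP basis is too small for the bonds of oxidised sulfur. With the geometries unchanged, a better level, ωB97M-V/def2-TZVP, gives this step a gas-phase barrier of 25.9 kcal/mol.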